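`COC(=O)[CH:8]=[N+:3]=[N-:5].FC(F)[C:1]#[CH:2]>>COC(=O)[C@@H:8]1[N:3]=[N:5][C:1](C(F)F)=[CH:2]1`

`[CH2:8]=[N+:3]=[N-:5].FC(F)[C:1]#[CH:2]>>FC(F)[C:1]1=[CH:2][CH2:8][N:3]=[N:5]1`

The two reactions shown share their class: either one, taken from left to right as drawn, is a 1,3-dipolar cycloaddition of a diazo compound to an alkyne.

The alkyne is the same in both reactions: a terminal triple bond C1-C2, with a difluoromethyl group on C1 and a hydrogen on C2. Each left-hand side pairs it with a diazo compound whose chain runs C8, N3, N5, with a positive formal charge on N3 and a negative one on N5. The left-hand side holds two separate molecules. The right-hand side holds one molecule, with a ring of five atoms in the order C8, N3, N5, C1, C2. Two bonds are new on the right-hand side: C8-C2 and N5-C1. C8-N3 drops to a single bond, and C1-C2, a triple bond on the left-hand side, is a double bond on the right-hand side. The formal charges on N3 and N5 are gone. One group is changed between the two reactions. In the methoxycarbonyl member, C8 bears a methoxycarbonyl group and a hydrogen; in the hydrogen member, it bears two hydrogens. The changed group stands directly on C8, an atom whose bonds change. On the left-hand side, C8 is the carbon end of the diazo chain; on the right-hand side, it is the ring carbon between N3 and C2.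

What is compared throughout is the electronic reaction energy in the gas phase; two reaction energies within 1.0 kcal/mol of each other are too close to call; otherwise the more negative one is named as the lower; either member's reaction energy is a difference between the separate, relaxed molecules of the two sides: right-hand side less left-hand side; at neither level is a structure relaxed again: reactants and products stand as optimised at B3LYP-D3(BJ)/def2-SVP.

The reaction energies at B3LYP-D3(BJ)/def2-SVP are -48.5 kcal/mol (the methoxycarbonyl member) and -58.6 kcal/mol (the hydrogen member); the two differ by 10.1 kcal/mol, with the hydrogen member the lower.

At B3LYP-D3(BJ)/def2-TZVP the methoxycarbonyl member shows a reaction energy of -42.6 kcal/mol, the hydrogen member one of -53.6 kcal/mol; the hydrogen member's reaction energy is the lower of the two, by 11.0 kcal/mol.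

The difference, the hydrogen member's reaction energy less the methoxycarbonyl member's, is what a formal exchange would cost or give: the hydrogen member's reaction forwards together with the methoxycarbonyl member's backwards.

From B3LYP-D3(BJ)/def2-SVP to B3LYP-D3(BJ)/def2-TZVP, +5.9 kcal/mol is the shift of the methoxycarbonyl member's reaction energy and +5.0 kcal/mol that of the hydrogen member's; that takes the difference from -10.1 kcal/mol to -11.0 kcal/mol: a change of 0.9 kcal/mol.

For 329 pairs from 315 reactions of the class, a reaction energy shifts by 5.2 kcal/mol in the median, a difference by 0.6 kcal/mol (sizes only); eight in ten differences change by 1.2 kcal/mol at most; of 261 pairs with a lower member at B3LYP-D3(BJ)/def2-SVP, that member is still the lower at B3LYP-D3(BJ)/def2-TZVP in 228, the other one in 3, and the call is too close in 30; this pair is part of that count.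

If the pair is a new one of this class, no correction is applied: the difference at B3LYP-D3(BJ)/def2-SVP is taken over at B3LYP-D3(BJ)/def2-TZVP, and eight times out of ten that misses by 1.2 kcal/mol or less; in 228 of the 261 ranked pairs the lower member stays the same; for a single reaction energy the median shift is 5.2 kcal/mol, two times the difference's 0.6 kcal/mol or more; the accuracy of either level is not what these counts test.

In this pair the difference changes by 0.9 kcal/mol, within the rule's 1.2 kcal/mol; the hydrogen member stays the lower member, at B3LYP-D3(BJ)/def2-SVP and at B3LYP-D3(BJ)/def2-TZVP.

How often such an estimate holds was counted on some computed cases of the class; for further cases it may hold less often.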